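`CC[C:4]1=[CH:8][CH:6]=[CH:1]C1.O=C[CH:7]=[CH2:3]`

As drawn, both reactions start from the same diene, `CC[C:4]1=[CH:8][CH:6]=[CH:1]C1`, a five-membered carbon ring. The ethyl group sits on C4, which is one end of the diene, and C1 is the other end. The partner is in each case a two-carbon alkene with a methylene end, C3, and a substituted end, C7: `[CH2:3]=[CH:7]C=O` carries a formyl group on C7, and `[CH2:3]=[CH:7][N+](=O)[O-]` carries a nitro group there. The bonds C4-C7 and C1-C3 form. The one group that varies stands directly on an atom that gains a bond, and that bond joins it to the carbon with the ethyl group. Both paths are exo, and the reacting atoms form a ring of six atoms.

The forecaster reasoned that the nitro group would pull more density out of the vinyl system than a single carbonyl. It reasoned that the nitro partner would have a lower empty orbital and a more polarized double bond. The forecaster concluded that the nitro member would have the lower barrier. It guessed a figure for the gap between the two barriers as well.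

The level is ωB97M-V/def2-TZVP//B3LYP-D3(BJ)/def2-SVP in the gas phase and the energies are given in electronic energy, unless something else is named; a barrier is counted from the separated molecules. The blind forecast that the nitro member would have the lower barrier holds: the barrier in electronic energy above the separated molecules at ωB97M-V/def2-TZVP//B3LYP-D3(BJ)/def2-SVP in the gas phase for the formyl member, 12.3 kcal/mol, is higher than that for the nitro member, 9.9 kcal/mol. As for the size of the gap, the blind forecast of 3.5 kcal/mol for the gap by which the nitro member would lie below the other, both barriers taken in electronic energy above the separated molecules at ωB97M-V/def2-TZVP//B3LYP-D3(BJ)/def2-SVP in the gas phase, came out 1.1 kcal/mol too large, which counts as a hit. Between the two members, the barrier in electronic energy above the separated molecules at ωB97M-V/def2-TZVP//B3LYP-D3(BJ)/def2-SVP in the gas phase of the formyl member lies 2.4 kcal/mol above that of the nitro member.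

Next comes the transition state of each member. By bond order is meant the Wiberg bond order in the IAO basis, by charge the IAO charge, at B3LYP-D3(BJ)/def2-SVP. The varied group stands on C7, and the bond to ask about is C4-C7, with C1-C3 beside it. At the transition state of the nitro member, C4-C7 is less advanced than C1-C3, and at the transition state of the formyl member, C4-C7 is less advanced than C1-C3. How evenly do the two forming bonds change? The synchronicity at the transition state of the formyl member, 0.63, is larger than that at the transition state of the nitro member, 0.57. And where on the path does each saddle point lie? The transition state is early in both members. Several further measures can be set side by side. The two members are about the same in the mean share of their change in bond order that the two forming bonds have made, the charge on C4, the charge on C1 and the charge on C3, all at the transition state. The atom that bears the group remains: the charge on C7 at the transition state of the formyl member, -0.23 e, is more negative than that at the transition state of the nitro member, -0.15 e.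

Where does the step end? The reaction energy in electronic energy between the separate, relaxed molecules of the two sides at ωB97M-V/def2-TZVP//B3LYP-D3(BJ)/def2-SVP in the gas phase for the nitro member, -34.7 kcal/mol, is lower than that for the formyl member, -28.2 kcal/mol. A second pair of barriers completes the comparison: the barrier in electronic energy above the separated molecules at B3LYP-D3(BJ)/def2-SVP in the gas phase for the nitro member, 1.3 kcal/mol, is lower than that for the formyl member, 5.2 kcal/mol.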